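Question: for the rearrangement `C=[C:5](C/[N:6]=[CH:9]\C)[NH2:7]>>C=[C:5]1C[N:6]1[CH:9](C)[NH2:7]`, describe how the bond changes unfold along the path and how high the barrier is.

The answer starts from the drawn structures. In the reactant `C=[C:5]([NH2:7])C/[N:6]=[CH:9]\C`, C5 is one end of a terminal carbon-carbon double bond. It carries the amino group N7 and a methylene group. That methylene group leads to the imine nitrogen N6, and N6 is doubly bonded to C9, which bears a methyl group and a hydrogen. In the product `C=[C:5]1C[N:6]1[CH:9](C)[NH2:7]`, C5, the methylene carbon and N6 make up a ring of three atoms, and the double bond to the terminal methylene end now stands outside that ring. C9 has become a saturated carbon that carries N6, N7, the methyl group and a hydrogen. Two bonds form and one breaks. N7-C9 forms, C5-N6 forms, and C5-N7 breaks, while C9-N6 drops to a single bond. The reacting atoms C5, N6, C9 and N7 form a ring of four atoms at the transition state.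

What would one expect from the structures alone? The forecaster pictured two nitrogen attacks that would pull a third bond apart. It reasoned that the lone pair on N6 would attack C5 and that this carbon should be a poor partner for such an attack. The forecaster thought that N7 would let go of C5 only once it had been captured at C9, so that the cleavage of C5-N7 should come after the closure of C5-N6. The forecaster concluded that the path would therefore run in two stages through one saddle, with the ring expected to be built before the amino group is released. The forecaster judged that the product should lie above the reactant, since it would carry a small ring and would have given up the carbon-nitrogen double bond, and it inferred that the transition state should be late. The forecaster argued that closing such a ring while moving an amino group should cost a great deal of energy.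

Now the path itself. Two conventions apply throughout: the level is B3LYP-D3(BJ)/def2-SVP in the gas phase and the energies are given in electronic energy, unless something else is named; a barrier is counted from the minimum at the reactant end of the path; and bond orders are Wiberg bond orders in the IAO basis.

The place to look in the middle of the path is the four-atom ring, with N7 standing between C9 and C5: 51% into the stretch of the path in which the bonds change, the electronic energy at B3LYP-D3(BJ)/def2-SVP in the gas phase stands at 66.4 kcal/mol above the minimum at the reactant end of the path; N7-C9 is 1.58 Å long (bond order 0.78), C5-N6 is 1.98 Å long (0.26), C5-N7 is 1.59 Å long (0.85).

For the position of the saddle point, the transition state lies at 68% of the stretch of the path in which the bonds change. The climb to it comes out as a barrier in electronic energy above the minimum at the reactant end of the path at B3LYP-D3(BJ)/def2-SVP in the gas phase that comes to 78.3 kcal/mol. A second level, applied to the same geometries, yields a barrier in electronic energy above the minimum at the reactant end of the path at ωB97M-V/def2-TZVP//B3LYP-D3(BJ)/def2-SVP in the gas phase that comes to 76.4 kcal/mol.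

On the height: the blind forecast of 50.0 kcal/mol for the barrier in electronic energy above the minimum at the reactant end of the path at B3LYP-D3(BJ)/def2-SVP in the gas phase lies 28.3 kcal/mol under the calculated value.

Beyond the saddle point the thing to watch is the three-atom ring and the distance of N7 from C5: 98% into the stretch of the path in which the bonds change, the electronic energy at B3LYP-D3(BJ)/def2-SVP in the gas phase stands at 48.2 kcal/mol above the minimum at the reactant end of the path; N7-C9 is 1.45 Å long (bond order 1.02), C5-N6 is 1.49 Å long (0.96), C5-N7 is 2.23 Å long (0.07).

Do the bonds change one after the other? As for the bond to the former imine carbon and the ring closure, along the path N7-C9 changes before C5-N6. For the same bond and the cleavage, along the path N7-C9 changes before C5-N7.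

The blind forecast that C5-N6 would change before C5-N7 along the path stays open: the calculation does not settle it. Regarding the number of stages, the forecast that the path would run in two stages does not hold: the path has a single stage. Concerning where the saddle point sits, the forecast that the transition state would be late holds: judged by how far the bond changes have come, the transition state is late.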